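`C[Si:4](C)(C)[N:3](c1ccc(Cl)cc1)[CH:7]=[O:5]`

Look at the nitrogen, N3, and at the groups it carries in this reaction: `C[Si:4](C)(C)[N:3](c1ccc(Cl)cc1)[CH:7]=[O:5]>>C[Si:4](C)(C)[O:5]/[CH:7]=[N:3]/c1ccc(Cl)cc1`. As drawn, from left to right, this step is a 1,3-shift of a silyl group from nitrogen to oxygen.

Which atoms react? You have four of them: Si4, N3, C7 and O5. What does N3 carry on the left? Count three substituents: a trimethylsilyl group through Si4, a para-chlorophenyl ring, and a formyl group through C7. So the reactant is a formamide with no hydrogen on its nitrogen. What sits on Si4? Three methyl groups, and N3 as its fourth neighbour. What sits on C7? You find one hydrogen, N3, and O5, which is joined to C7 by a double bond. O5 has no other neighbour as drawn. The chlorine stands on the ring carbon opposite the one attached to N3, and it takes part in none of the bond changes.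

Now, which bonds change? Silicon has to move from nitrogen to oxygen, so you read off four changes. Si4-O5 forms. Si4-N3 breaks. N3-C7 rises to a double bond. C7-O5 drops to a single bond. What stays where it was? The three methyl groups remain on Si4, the hydrogen remains on C7, and the ring remains on N3.

And what do you have on the right? The product is a silyl imidate: O5 now bears silicon and C7, and N3 bears the ring and its double bond to C7.

Electronic energies in the gas phase, barriers from the reactant at its lowest located minimum; both levels on geometries from B3LYP-D3(BJ)/def2-SVP. Between M06-2X/def2-TZVP and ωB97M-V/def2-TZVP this step's barrier moves by -1.1 kcal/mol: from 19.7 kcal/mol to 18.6 kcal/mol. Of its class 92 steps are computed alike: for them that move has a median of -1.3 kcal/mol, and eight of ten lie between -1.7 kcal/mol and -0.8 kcal/mol: this step lies inside that span. Add the class's median to a barrier at M06-2X/def2-TZVP: in eight of ten or more of these steps the sum lay within 0.5 kcal/mol of the barrier at ωB97M-V/def2-TZVP; on a next step of the class allow for as much. This step's own sum, 18.4 kcal/mol, misses its barrier at ωB97M-V/def2-TZVP by 0.2 kcal/mol: within the allowance; taken as it is, the barrier at M06-2X/def2-TZVP misses that at ωB97M-V/def2-TZVP by 1.1 kcal/mol; this step is itself among the 92 steps counted.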